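`[NH:8]=[CH2:3].[H]/N=N/[CH:1]([C:9]#C)[NH2:5]`

Two bonds have to be made, C3-C9 and N8-H5, and two have to be broken, C9-C1 and H5-N5, in this reaction: `[NH:8]=[CH2:3].[H]/N=N/[CH:1]([C:9]#C)[NH2:5]>>[H]/N=N/[CH:1]=[N:5]/[H].C#[C:9][CH2:3][NH2:8]`. Steps of two public data sets, computed anew, with the same pattern of forming, breaking and order-changing bonds between the same elements make up its class.

The imine `[CH2:3]=[NH:8]` is methanimine. Its carbon, C3, carries two hydrogens and a double bond to N8, and N8 carries one hydrogen. The other molecule, `[H]/N=N/[CH:1]([NH2:5])[C:9]#C`, is built around one saturated carbon, C1. That carbon bears four groups: a hydrogen, an amino group through N5, an ethynyl group through C9, and a diazenyl group, which is a nitrogen-nitrogen double bond, drawn trans, with a hydrogen on its outer nitrogen. N5 has two hydrogens, H5 and one other. C9 is the inner carbon of the alkyne, and its triple bond to the terminal carbon stays as drawn on both sides. No atom on either side carries a formal charge.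

Two things pass from this molecule to the imine in the same step. H5 leaves N5 and ends up on N8, and the ethynyl group leaves C1 and ends up on C3, attached through C9. At the saddle point the reacting atoms form a ring of six atoms, running C3, C9, C1, N5, H5, N8 and back to C3.

In `[H]/[N:5]=[CH:1]/N=N/[H]`, C1-N5 rises to a double bond, and N5 keeps one hydrogen. C1 now bears only its hydrogen and the diazenyl group besides that double bond. In `C#[C:9][CH2:3][NH2:8]`, which is propargylamine, C3-N8 drops to a single bond. C3 is now a methylene carbon bearing the ethynyl group, and N8 is an amino nitrogen with two hydrogens, one of them the former H5.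

Electronic energies in the gas phase, barriers from the separated molecules; both levels on geometries from B3LYP-D3(BJ)/def2-SVP. Between B3LYP/def2-SVP and B3LYP-D3(BJ)/def2-SVP this step's barrier moves by -5.3 kcal/mol: from 45.4 kcal/mol to 40.1 kcal/mol. Of its class 88 steps are computed alike: for them that move has a median of -7.2 kcal/mol, and eight of ten lie between -8.4 kcal/mol and -5.7 kcal/mol: this step lies over the upper end of that span. What to allow for on a next step of this class computed alike: 1.5 kcal/mol around the barrier at B3LYP/def2-SVP with the class's median added, as in eight of ten or more of these steps. For this step the sum is 38.2 kcal/mol and the barrier at B3LYP-D3(BJ)/def2-SVP 40.1 kcal/mol: 1.9 kcal/mol apart, outside the allowance; with nothing added the two barriers lie 5.3 kcal/mol apart; this step is itself among the 88 steps counted. On the same geometries the more reliable ωB97M-V/def2-TZVP gives this step a barrier of 54.0 kcal/mol.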